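What stands on the reacting atoms? The drawing has to answer that: `C[C:5]#[N+:8][CH2-:1].c1csc([C:7]#[CH:2])c1>>C[C:5]1=[N:8][CH2:1][CH:2]=[C:7]1c1cccs1`. In `[CH2-:1][N+:8]#[C:5]C` a methyl group sits on C5. C5 is triply bonded to N8, which carries a formal positive charge, and N8 is bonded to C1, which carries a formal negative charge. In `[CH:2]#[C:7]c1cccs1` a thiophene ring sits on C7, and C7 is triply bonded to C2, which bears a hydrogen. As drawn, from left to right, this step is a 1,3-dipolar cycloaddition of a nitrile ylide to an alkyne. C5-C7 and C1-C2 form. The product as drawn has a five-membered ring with the thiophene ring attached to it.

What height should one expect from the structures alone? The forecaster reasoned that the ylide would donate from a high-lying orbital into the empty orbital of the triple bond. It reasoned that the thiophene ring would lower that orbital somewhat. The methyl group was thought to do little. The forecaster expected some distortion cost from bending the linear dipole, and it expected the alkyne to deform hardly at all.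

And the energy of the whole step? The forecaster reasoned that pi bonds would be exchanged for new carbon-carbon sigma bonds. It expected a conjugated product with the thiophene ring still in conjugation. It reasoned that alkynes should release considerably more energy here than alkenes.

One convention has to stand before any energy: the level is ωB97M-V/def2-TZVP//B3LYP-D3(BJ)/def2-SVP in the gas phase, the energies are given in electronic energy and a barrier is counted from the separated molecules, unless something else is named. How high is the climb, then? The calculation gives a 7.3 kcal/mol barrier at ωB97M-V/def2-TZVP//B3LYP-D3(BJ)/def2-SVP in the gas phase, in electronic energy, above the separated molecules. The blind forecast of 7.0 kcal/mol for the barrier in electronic energy above the separated molecules at ωB97M-V/def2-TZVP//B3LYP-D3(BJ)/def2-SVP in the gas phase turned out 0.3 kcal/mol too low, which counts as a hit.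

What happens when the zero moves? Next comes a 9.7 kcal/mol barrier at ωB97M-V/def2-TZVP//B3LYP-D3(BJ)/def2-SVP in the gas phase, in electronic energy, above the complex of the two partners. How far apart do the two zeros lie on the geometry's own level? Counted from the complex of the two partners the barrier in electronic energy at B3LYP-D3(BJ)/def2-SVP in the gas phase is 4.3 kcal/mol higher than counted from the separated molecules. One caution: in a basis of this size each partner borrows the other's basis functions once the two are close, which lowers the complex and the transition state by a few kcal/mol against the separated molecules (basis-set superposition).

What does the choice of level do on fixed structures? One set of structures, the saddle point and the minima on both sides as optimised at B3LYP-D3(BJ)/def2-SVP, gives a barrier in electronic energy above the separated molecules in the gas phase of 4.1 kcal/mol at B3LYP-D3(BJ)/def2-SVP, 7.5 kcal/mol at M06-2X/def2-TZVP, 2.8 kcal/mol at PBE0-D3(BJ)/def2-SVP, 6.3 kcal/mol at ωB97X-D/def2-SVP and 7.3 kcal/mol at ωB97M-V/def2-TZVP. How large is each move away from the geometry's own level? In electronic energy in the gas phase, the change from B3LYP-D3(BJ)/def2-SVP to M06-2X/def2-TZVP//B3LYP-D3(BJ)/def2-SVP raises the barrier, counted from the separated molecules, by 3.4 kcal/mol. On the same reference, in electronic energy in the gas phase, the change from B3LYP-D3(BJ)/def2-SVP to ωB97X-D/def2-SVP//B3LYP-D3(BJ)/def2-SVP raises the barrier, counted from the separated molecules, by 2.2 kcal/mol. The shift also runs the other way: in electronic energy in the gas phase, the change from B3LYP-D3(BJ)/def2-SVP to PBE0-D3(BJ)/def2-SVP//B3LYP-D3(BJ)/def2-SVP lowers the barrier, counted from the separated molecules, by 1.3 kcal/mol.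

Where does the step lead? The calculation reaches a -96.9 kcal/mol reaction energy at ωB97M-V/def2-TZVP//B3LYP-D3(BJ)/def2-SVP in the gas phase, in electronic energy, between the separate, relaxed molecules of the two sides. The blind forecast of -70.0 kcal/mol for the reaction energy in electronic energy between the separate, relaxed molecules of the two sides at ωB97M-V/def2-TZVP//B3LYP-D3(BJ)/def2-SVP in the gas phase turned out 26.9 kcal/mol too high. The path itself shows a -94.0 kcal/mol reaction energy at ωB97M-V/def2-TZVP//B3LYP-D3(BJ)/def2-SVP in the gas phase, in electronic energy, between the minima at the two ends of the path. The geometry's own level yields a -88.5 kcal/mol reaction energy at B3LYP-D3(BJ)/def2-SVP in the gas phase, in electronic energy, between the minima at the two ends of the path.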